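`C(=O)(c1c(O)c(n2CCC[C@H](N(C)[S:5](=O)(=O)[N:7]3[CH2:4][CH2:6][O:1][CH2:2][CH2:3]3)c2n1)=O)NCc1ccc(F)cc1`

The ring to watch is the morpholine at the end of the sulfonyl group, running C3-C2-O1-C6-C4-N7 and closing through the bond from N7 back to C3. Here is the whole molecule: `C(=O)(c1c(O)c(n2CCC[C@H](N(C)[S:5](=O)(=O)[N:7]3[CH2:4][CH2:6][O:1][CH2:2][CH2:3]3)c2n1)=O)NCc1ccc(F)cc1`. In these notes, C2, C3, C4 and C6 are plain methylene groups, with O1 across the ring from N7. The ring's only substituent is S5 on N7. S5 carries its oxo oxygens and also a methylated nitrogen, and that nitrogen leads to the stereocentre of the fused bicyclic system. The hydroxy group, the ring carbonyl and the fluorobenzyl amide all sit out at that other end.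

The motion is a morpholine ring passing out of its chair.

Every bond stays as drawn, and only the ring atoms and the groups they carry change position.

Behind both geometries and energies stands OrbMol v2, a neural network potential.

Now my questions from the drawing. Which way does S5 point from N7 at the start? Where does the ring go from the chair? Does N7 keep its pyramid along the way? Does the ring pucker more deeply as it moves? What does the trip cost, and what does the return cost?

S5 on N7 is equatorial in the starting chair. From the chair the ring goes over to a twist-boat. The sum of the three bond angles at N7 is about 340° in the chair, 359° at the top of the barrier and about 345° in the twist-boat. In the chair the ring's puckering amplitude is 0.57 Å, at the top of the barrier 0.59 Å, in the twist-boat 0.74 Å.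

The potential was built to copy ωB97M-V/def2-TZVPD.

Next come the energies, read along the path from the chair, over the top and down into the twist-boat.

Numbers mean gas-phase electronic energy, measured from the first minimum.

The chair gives up its shape over a barrier of 10.0 kcal/mol.

The path was followed from a single initial conformer.

Counted from the start, the final form is 6.1 kcal/mol higher, and the twist-boat holds its place behind 3.9 kcal/mol for the reverse step.

The opposite chair lies beyond this step and was not calculated.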